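One bond has to be made and two have to be broken in `[H]/N=[C:4](\[C:2](N)=O)[CH2:1][C:9](C)=O>>N=[C:4]=[CH2:1].C[C:9](=O)[C:2](N)=O`: C2-C9 forms, C1-C9 breaks and C2-C4 breaks. C1-C4 rises to a double bond.

Any account of this has to begin with a careful reading of the drawing. In `[H]/N=[C:4](/[CH2:1][C:9](C)=O)[C:2](N)=O` the central carbon C4 carries a doubly bonded nitrogen, the amide carbon C2 and the methylene carbon C1, and C1 in turn is joined to the ketone carbon C9, which also bears a methyl group. On the right stand two molecules. `[CH2:1]=[C:4]=N` keeps C4 and C1 with the nitrogen as a chain of cumulated double bonds, and `C[C:9](=O)[C:2](N)=O` joins C2 directly to C9, each of these carbons with its oxygen. So one molecule becomes two, and the amide carbon changes partner from C4 to C9.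

The drawing leaves a list of plain questions open. Is there a stop on the way from the reactant end to the product end? How high is the barrier? Where along the path does the transition state lie? Do the bonds change together or one after the other? Each of these needs a number from the calculation, and each number needs its terms. Barriers are counted from the minimum at the reactant end of the path; unless something else is named they are given in electronic energy, in the gas phase, at B3LYP-D3(BJ)/def2-SVP. Charges are IAO charges and bond orders are Wiberg bond orders in the IAO basis.

The shape of the crossing can be stated at once: at the transition state the reacting atoms form a ring of four atoms, made up of C1, C4, C2 and C9. How many stages does the path pass through? The path has a single stage. Where, then, does the transition state lie? The transition state comes at 44% of the stretch of the path in which the bonds change, and judged by how far the bond changes have come, the transition state is central. The height of that point is the next thing to pin down, and the calculation gives a barrier in electronic energy above the minimum at the reactant end of the path at B3LYP-D3(BJ)/def2-SVP in the gas phase that comes to 79.1 kcal/mol. Beside it stands a barrier in electronic energy above the minimum at the reactant end of the path at ωB97M-V/def2-TZVP//B3LYP-D3(BJ)/def2-SVP in the gas phase that comes to 81.5 kcal/mol.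

To the atoms, then: the molecule itself has to be inspected. The place to look is the ring: how far has C2 moved from C4, how close has it come to C9, and how much of C1-C9 is left? At 50% of the stretch of the path in which the bonds change the electronic energy at B3LYP-D3(BJ)/def2-SVP in the gas phase is 77.5 kcal/mol above the minimum at the reactant end of the path, with C2-C9 at 1.81 Å (bond order 0.62), C1-C9 at 1.64 Å (0.74), C2-C4 at 2.31 Å (0.11).

Sequence needs an answer of its own: which bond moves when? Along the path C2-C9 changes before C1-C9, and along the path C1-C9 lags behind C2-C4. How wide is the spacing between them? C2-C4 is half changed at 29% of the stretch of the path in which the bonds change, C2-C9 is half changed at 41% of that stretch and C1-C9 is half changed at 69% of that stretch.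

That leaves C1-C9 to examine, along with the new bond C2-C9 and whatever bond order remains between C2 and C4. The point to inspect next lies toward the close of the stretch. At 99% of the stretch of the path in which the bonds change the electronic energy at B3LYP-D3(BJ)/def2-SVP in the gas phase is 39.8 kcal/mol above the minimum at the reactant end of the path, with C2-C9 at 1.56 Å (bond order 0.87), C1-C9 at 2.31 Å (0.13), C2-C4 at 2.70 Å (0.01). The point at 99% of that stretch is not the path's end: its energy stands 14.1 kcal/mol above the minimum at the product end of the path. The calculation gives a reaction energy in electronic energy between the minima at the two ends of the path at B3LYP-D3(BJ)/def2-SVP in the gas phase that comes to 25.7 kcal/mol.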